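Let us start with what is drawn on the board. In `C[N:3]=[N+:1]=[N-:6]` a methyl group sits on N3, N1 is the central nitrogen, and N6 is the bare terminal nitrogen. In `CC[C:7](C)=[CH2:2]` the double bond joins C2, a methylene end, to C7, which carries one methyl group and one ethyl group.

We lay the azide over the alkene one way and write `C[N:3]=[N+:1]=[N-:6].CC[C:7](C)=[CH2:2]>>CC[C@:7]1(C)[N:6]=[N:1][N:3](C)[CH2:2]1`. This is the path named substituted carbon at terminal nitrogen: N3-C2 and N6-C7 form, and the ring closes to `CC[C@@]1(C)CN(C)N=N1`. We turn the azide round and write `C[N:3]=[N+:1]=[N-:6].CC[C:7](C)=[CH2:2]>>CC[C@:7]1(C)[N:3](C)[N:1]=[N:6][CH2:2]1`. This is the path named substituted carbon at substituted nitrogen: N3-C7 and N6-C2 form, and the ring closes to `CC[C@@:7]1(C)[CH2:2][N:6]=[N:1][N:3]1C`. On each path two bonds form, and the reacting atoms make a ring of five atoms at the transition state. In both drawings C2-C7 drops to a single bond, and N3-N1 drops to a single bond.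

What might tell the two apart from the structures alone? The forecaster reasoned that the two alkyl groups on C7 would push up the alkene's filled pi orbital and would place its largest coefficient on C2. It reasoned that the azide's empty orbital would be concentrated on N6, so N6 should meet C2. The forecaster expected a partial positive charge on C7 that its methyl and ethyl groups would stabilize. The forecaster thought that the other pairing would set N6 against C7 and would leave a developing positive charge on the bare C2. It judged that keeping the methyl on N3 away from C7 would bring that pairing some relief, but it reasoned that this relief would not outweigh the electronic mismatch. The forecaster expected that the substituted carbon at substituted nitrogen path would have the lower barrier.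

The level is ωB97M-V/def2-TZVP//B3LYP-D3(BJ)/def2-SVP in the gas phase and the energies are given in electronic energy, unless something else is named; a barrier is counted from the separated molecules. As for the two barriers, the blind forecast that the substituted carbon at substituted nitrogen path would have the lower barrier does not hold: the barrier in electronic energy above the separated molecules at ωB97M-V/def2-TZVP//B3LYP-D3(BJ)/def2-SVP in the gas phase on the substituted carbon at terminal nitrogen path, 21.8 kcal/mol, and that on the substituted carbon at substituted nitrogen path, 20.9 kcal/mol, are about the same.

Now we follow each path to its saddle point and ask what the structures look like there. Charges are IAO charges and bond orders are Wiberg bond orders in the IAO basis, at B3LYP-D3(BJ)/def2-SVP.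

We begin with the forming bonds on the substituted carbon at terminal nitrogen path. Here N3-C2 at the transition state of the substituted carbon at terminal nitrogen path, 2.16 Å, and N6-C7, 2.18 Å, are about the same. The two alkene carbons at this saddle point carry -0.26 e on C2 at the transition state of the substituted carbon at terminal nitrogen path and 0.02 e on C7. The methylated nitrogen shows -0.20 e on N3.

Now we make the same sketch for the substituted carbon at substituted nitrogen path. N6-C2 at the transition state of the substituted carbon at substituted nitrogen path, 2.13 Å, is shorter than N3-C7, 2.20 Å. The alkene carbons here carry -0.31 e on C2 at the transition state of the substituted carbon at substituted nitrogen path and 0.07 e on C7. The methylated nitrogen shows -0.22 e on N3.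

Stepping back to look at both drawings, the transition state is early in both paths.

We set the two barriers side by side on the board. The barrier in electronic energy above the separated molecules at ωB97M-V/def2-TZVP//B3LYP-D3(BJ)/def2-SVP in the gas phase of the substituted carbon at substituted nitrogen path and that of the substituted carbon at terminal nitrogen path lie 0.9 kcal/mol apart, which counts as about the same. The substituted carbon at substituted nitrogen path and the substituted carbon at terminal nitrogen path lie too close to name a winner.

Back at the terminal nitrogen, where the two saddle points can be compared atom for atom, the charge on N6 at the transition state of the substituted carbon at terminal nitrogen path, -0.19 e, and that at the transition state of the substituted carbon at substituted nitrogen path, -0.17 e, are about the same.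

Beyond the saddle points we reach the two ring products, and the reaction energy in electronic energy between the separate, relaxed molecules of the two sides at ωB97M-V/def2-TZVP//B3LYP-D3(BJ)/def2-SVP in the gas phase on the substituted carbon at terminal nitrogen path, -32.8 kcal/mol, is lower than that on the substituted carbon at substituted nitrogen path, -31.3 kcal/mol.

One last check on the board: the calculation also gives, for the geometries themselves, a 15.6 kcal/mol barrier in electronic energy above the separated molecules at B3LYP-D3(BJ)/def2-SVP in the gas phase on the substituted carbon at terminal nitrogen path. Beside it stands a 14.6 kcal/mol barrier in electronic energy above the separated molecules at B3LYP-D3(BJ)/def2-SVP in the gas phase on the substituted carbon at substituted nitrogen path.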